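Notes to self on the ethyl nitrone and the dimethyl alkene. The dipole is `CC[N+:9](=[CH2:2])[O-:5]`: an ethyl group sits on the middle atom N9, C2 is a bare methylene end, and O5 is the oxygen end. The alkene is `C[C:8](C)=[CH:6]CC#N`: C8 carries two methyl groups, while C6 carries one hydrogen and the cyanomethyl group. The two ends of the dipole have to bond to the two alkene carbons, and the product is a five-membered ring with nitrogen and oxygen joined to each other.

There are two ways round. One is `CC[N+:9](=[CH2:2])[O-:5].C[C:8](C)=[CH:6]CC#N>>CC[N:9]1[CH2:2][C@@H:6](CC#N)[C:8](C)(C)[O:5]1`: C2-C6 forms, O5-C8 forms, and the product is `CCN1C[C@@H](CC#N)C(C)(C)O1`, with the cyanomethyl-bearing carbon at carbon. The other is `CC[N+:9](=[CH2:2])[O-:5].C[C:8](C)=[CH:6]CC#N>>CC[N:9]1[CH2:2][C:8](C)(C)[C@@H:6](CC#N)[O:5]1`: C2-C8 forms, O5-C6 forms, and the cyanomethyl-bearing carbon ends up at oxygen, drawn as `CC[N:9]1[CH2:2][C:8](C)(C)[C@@H:6](CC#N)[O:5]1` on the endo path and `CC[N:9]1[CH2:2][C:8](C)(C)[C@H:6](CC#N)[O:5]1` on the exo path. These are mirror images, and each of these paths gives both enantiomers. On all four paths C2-N9 drops to a single bond and the alkene bond between C6 and C8 drops to a single bond. Each way round comes in an endo and an exo shape, so four paths leave the same two molecules.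

From the structures alone, one would expect the two ways round to be far apart. The forecaster reasoned that the small oxygen end O5 would bond readily to C8. The forecaster argued that C2 would go much more readily to C6. Forming C2-C8 should push C2 in among the two methyl groups and should raise those two barriers markedly. That bond should also run against the natural bias of the dipole. The forecaster expected that both paths with the cyanomethyl-bearing carbon at carbon would have barriers below both paths with it at oxygen. The forecaster reasoned that the flexible cyanomethyl arm would gain little from lying over the dipole. The exo shape should therefore be somewhat easier in each pair, with a small gap. The forecaster expected that the barriers would rise from the exo path at carbon through the endo path at carbon and the exo path at oxygen to the endo path at oxygen.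

For the energies, unless the sentence names something else, read every energy as electronic energy at ωB97M-V/def2-TZVP on geometries from B3LYP-D3(BJ)/def2-SVP in the gas phase and every barrier as measured from the separated molecules. On the four barriers: the blind forecast that the barriers would rise in the order the exo cyanomethyl-bearing carbon at carbon path, the endo cyanomethyl-bearing carbon at carbon path, the exo cyanomethyl-bearing carbon at oxygen path and the endo cyanomethyl-bearing carbon at oxygen path does not hold: in rising order of the barrier in electronic energy above the separated molecules at ωB97M-V/def2-TZVP//B3LYP-D3(BJ)/def2-SVP in the gas phase: the endo cyanomethyl-bearing carbon at carbon path, 11.2 kcal/mol; the exo cyanomethyl-bearing carbon at carbon path, 12.3 kcal/mol, and the exo cyanomethyl-bearing carbon at oxygen path, 12.7 kcal/mol, about the same; the endo cyanomethyl-bearing carbon at oxygen path, 15.4 kcal/mol.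

Now the saddle points themselves. For what comes next, by bond order is meant the Wiberg bond order in the IAO basis, by charge the IAO charge, at B3LYP-D3(BJ)/def2-SVP. The transition state is early in all four paths. Begin with the exo shape that joins C2 to C6: the optimised structure has 2.19 Å for C2-C6 and 2.14 Å for O5-C8 at the transition state of the exo cyanomethyl-bearing carbon at carbon path. At the transition state of the exo cyanomethyl-bearing carbon at carbon path, C2-C6 and O5-C8 are about equally far along. Crossing over to the endo shape that joins C2 to C8, the two distances are 2.15 Å for C2-C8 and 2.12 Å for O5-C6 at the transition state of the endo cyanomethyl-bearing carbon at oxygen path. The endo shape that joins C2 to C6 comes to 2.15 Å for C2-C6 and 2.13 Å for O5-C8 at the transition state of the endo cyanomethyl-bearing carbon at carbon path. The exo shape that joins C2 to C8 comes to 2.14 Å for C2-C8 and 2.13 Å for O5-C6 at the transition state of the exo cyanomethyl-bearing carbon at oxygen path.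

What about the two alkene carbons at these points? The exo path at carbon has C6 with a charge of -0.19 e at the transition state of the exo cyanomethyl-bearing carbon at carbon path and C8 with a charge of 0.10 e. The endo path at oxygen has C8 with a charge of -0.01 e at the transition state of the endo cyanomethyl-bearing carbon at oxygen path and C6 with a charge of -0.07 e. The endo path at carbon has C6 with a charge of -0.19 e at the transition state of the endo cyanomethyl-bearing carbon at carbon path and C8 with a charge of 0.10 e. The exo path at oxygen has C8 with a charge of 0.00 e at the transition state of the exo cyanomethyl-bearing carbon at oxygen path and C6 with a charge of -0.08 e.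

Back to the energies, starting with the pair at carbon: the barrier in electronic energy above the separated molecules at ωB97M-V/def2-TZVP//B3LYP-D3(BJ)/def2-SVP in the gas phase of the exo cyanomethyl-bearing carbon at carbon path lies 1.1 kcal/mol above that of the endo cyanomethyl-bearing carbon at carbon path. The endo cyanomethyl-bearing carbon at carbon path is favoured over the exo cyanomethyl-bearing carbon at carbon path, of the paths computed. Across the fork, the barrier in electronic energy above the separated molecules at ωB97M-V/def2-TZVP//B3LYP-D3(BJ)/def2-SVP in the gas phase of the exo cyanomethyl-bearing carbon at oxygen path lies 1.5 kcal/mol above that of the endo cyanomethyl-bearing carbon at carbon path. In the endo pair, the barrier in electronic energy above the separated molecules at ωB97M-V/def2-TZVP//B3LYP-D3(BJ)/def2-SVP in the gas phase of the endo cyanomethyl-bearing carbon at oxygen path lies 4.2 kcal/mol above that of the endo cyanomethyl-bearing carbon at carbon path. The series spans a range of 4.2 kcal/mol between the lowest and the highest value of the barrier in electronic energy above the separated molecules at ωB97M-V/def2-TZVP//B3LYP-D3(BJ)/def2-SVP in the gas phase in the series.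

Last, the ring products relative to the starting molecules. The exo path at carbon comes with a reaction energy of -37.3 kcal/mol in electronic energy between the separate, relaxed molecules of the two sides at ωB97M-V/def2-TZVP//B3LYP-D3(BJ)/def2-SVP in the gas phase on the exo cyanomethyl-bearing carbon at carbon path. The endo path at oxygen comes with a reaction energy of -36.3 kcal/mol in electronic energy between the separate, relaxed molecules of the two sides at ωB97M-V/def2-TZVP//B3LYP-D3(BJ)/def2-SVP in the gas phase on the endo cyanomethyl-bearing carbon at oxygen path. The endo path at carbon has a reaction energy of -37.3 kcal/mol in electronic energy between the separate, relaxed molecules of the two sides at ωB97M-V/def2-TZVP//B3LYP-D3(BJ)/def2-SVP in the gas phase on the endo cyanomethyl-bearing carbon at carbon path. The exo path at oxygen has a reaction energy of -35.8 kcal/mol in electronic energy between the separate, relaxed molecules of the two sides at ωB97M-V/def2-TZVP//B3LYP-D3(BJ)/def2-SVP in the gas phase on the exo cyanomethyl-bearing carbon at oxygen path. The endo and exo paths at oxygen give the same racemic product, so the gap between their reaction energies can only come from the conformers computed.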